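Which bonds have to be made and broken in `O=[N+]([O-])c1cccc(-c2cc[n:5][c:9]([N:1]=[N+:3]=[N-:6])c2)c1>>O=[N+]([O-])c1cccc(-c2cc[n:5]3[n:6][n:3][n:1][c:9]3c2)c1`? The new bond to make is N5-N6, between the ring nitrogen of the pyridine and the terminal atom of the azide group. As drawn, from left to right, this step is an azide-tetrazole ring closure.

Let us read the two structures in turn. What is the reactant? It is a pyridine ring that carries two groups. The ring nitrogen is N5, and its neighbour C9 carries the azide chain, with N1 bonded to C9, then N3, then the terminal N6. As drawn, N3 has the positive formal charge of the chain and N6 the negative one. N5 itself bears no substituent.

What else sits near the reacting atoms? The other ring neighbour of N5 is a carbon with a hydrogen on it. The other ring neighbour of C9 is also a carbon with a hydrogen on it. The second group of the pyridine is a phenyl ring, attached para to N5 and meta to C9. That phenyl ring has a nitro group meta to the link between the two rings.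

And the product? It has a five-membered ring fused to the six-membered ring of the pyridine. Going round the new ring you meet N5, N6, N3, N1 and C9, and the two rings share the atoms N5 and C9. The formal charges of the azide chain are gone from the drawing, while the nitro group and the phenyl ring stand as they did in the reactant.

What happens to the remaining bonds of the chain? You will find no bond that breaks here: N1, N3 and N6 stay linked in the same sequence. The terminal atom N6 now has two neighbours, N3 and N5. C9-N1, drawn single in the reactant, and N3-N6, drawn double there, both appear as ring bonds in the product. By the computed bond orders, the order of C9-N1 goes up and the order of N3-N6 goes down.

Energies are electronic, at B3LYP-D3(BJ)/def2-SVP in the gas phase, counted from the minimum at the reactant end of the path; how far a bond has come means the share made of its change in Wiberg bond order between the path's two ends. 20.8 kcal/mol is the barrier, +1.8 kcal/mol the reaction energy. The saddle point in numbers: N5-N6 1.97 Å (bond order 0.45). The 382 steps of its class, computed alike, have a median of 36% for how far the forming bond has come at the saddle point, and eight of ten lie between 23% and 39%; here it is 37%: this step lies inside that span. Halved at the median of their reaction energies, +0.9 kcal/mol, these steps show a median of 25% at the saddle points of the half with the lower reaction energies and of 38% in the other half: in this class the bonds have come less far at the saddle points of the steps with the lower reaction energies; this step is of the half with the higher reaction energies. Three classes computed alike, in the order of their median reaction energies, each with that median and with the median of how far the bonds have come at its saddle points: 118 steps of the kind a 1,3-dipolar cycloaddition of a nitrile oxide to an alkyne: -76.2 kcal/mol, 18%; 165 steps of the kind a hetero-Diels-Alder reaction of a heterodiene with an alkene: -29.0 kcal/mol, 35%; this step's own class, 382 steps: +0.9 kcal/mol, 36%. In this step's class the bonds have come within 13 points of the class's median in eight of ten or more of the steps: so much to allow for on a next step of the class; less far the lower that next step's reaction energy. On the same geometries the more reliable ωB97M-V/def2-TZVP gives this step a reaction energy of -3.7 kcal/mol. In electronic energy the step is therefore downhill, not uphill. At ωB97M-V/def2-TZVP the median reaction energy for this step's class would be about -5 kcal/mol in place of +0.9 kcal/mol, so over half of the steps counted for it are downhill, not uphill.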